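How does the ring in `CC[C@@:6]1(C(C)(C)C)[CH2:7][C:8](=O)[O:4]1>>CC[C:6](C(C)(C)C)=[O:4].O=[C:8]=[CH2:7]` come apart, and how high is the barrier on the way?

Two bonds have to break, C7-C6 and O4-C8, and the step makes no bond between atoms that were unconnected. The remaining changes are in order: C7-C8 rises to a double bond, and C6-O4 rises to a double bond.

Now read that off the reactant. It holds a four-membered ring, a lactone. Going round it, C6 is bonded to C7, C7 to C8, C8 to O4, and O4 back to C6. All the ring bonds therefore stand on the list of changes. C7-C6 and O4-C8 share no atom, so the ring is cut at two opposite sides and two separate molecules result.

Keep the books atom by atom. C6 gives up its bond to C7 and takes a second bond to O4. O4 gives up its bond to C8 and takes a second bond to C6. C7 gives up its bond to C6 and takes a second bond to C8. C8 gives up its bond to O4 and takes a second bond to C7. Each of these atoms ends with the bond count it started with.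

The two halves of the ring then go their own ways. C6 and O4 leave as the ketone `CC[C:6](=[O:4])C(C)(C)C`. C6 is a stereocentre in the reactant, with four different groups on it: O4, C7, the ethyl group and the tert-butyl group. In the ketone it carries O4 by a double bond plus the ethyl and tert-butyl groups, and the stereocentre is gone. C7 and C8 leave as the ketene `[CH2:7]=[C:8]=O`. C7 keeps its two hydrogens, and C8 keeps its carbonyl oxygen, so C8 ends with a double bond on each side.

Each number in a solvent rests on single points at the gas-phase geometries, in electronic energy at B3LYP-D3(BJ)/def2-SVP, and is set against the gas phase; the barrier is counted from the minimum at the reactant end of the path; up to 0.5 kcal/mol counts as about the same. The calculation finds a barrier of 51.3 kcal/mol in the gas phase. In the conductor-like model acetonitrile lowers the barrier by 0.2 kcal/mol and toluene leaves it unchanged to the tenth of a kcal/mol: both count as about the same as in the gas phase. In SMD acetonitrile raises the barrier by 0.1 kcal/mol and toluene raises it by 0.3 kcal/mol: both count as about the same as in the gas phase. For each solvent the two continuum models, the conductor-like one and SMD, give barriers within 0.5 kcal/mol of each other. The charges are IAO charges. The labelled atoms are C6, the ring carbon bearing the ethyl and tert-butyl groups, C7, the methylene carbon, C8, the carbonyl carbon, and O4, the ring oxygen; at them C7-C6 and O4-C8 break, while C7-C8 and C6-O4 rise to double bonds. Signs aside, the labelled atoms bear 0.23 e more charge at the transition state than at the reactant end of the path. Of every 100 steps computed alike whose labelled atoms bear over 0.10 e more charge, signs aside, at the transition state, acetonitrile in the conductor-like model lowers the barrier in 64, leaves it about the same in 20 and raises it in 16: this step is one of the 20 with about the same barrier; in SMD acetonitrile leaves this step's barrier about the same.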